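`Fc1cc(F)cc([C:8]#[N+:6][S-:2])c1.CS[CH:1]=[CH2:9]`

Bonds to make: C8-C9 and S2-C1, each joining one partner to the other, as drawn in `Fc1cc(F)cc([C:8]#[N+:6][S-:2])c1.CS[CH:1]=[CH2:9]>>CS[C@H:1]1[S:2][N:6]=[C:8](c2cc(F)cc(F)c2)[CH2:9]1`. As drawn, from left to right, this step is a 1,3-dipolar cycloaddition of a nitrile sulfide to an alkene.

Start with the left partner, `Fc1cc(F)cc([C:8]#[N+:6][S-:2])c1`. Its reacting unit is the chain C8, N6, S2. C8 is triply bonded to N6, N6 carries the formal plus charge, and S2 at the other end of the chain carries the formal minus charge. C8 bears an aromatic ring, a phenyl with two fluorines, each meta to the ring carbon attached to C8. None of C8, N6 or S2 has a hydrogen.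

The right partner, `[CH2:9]=[CH:1]SC`, is a two-carbon alkene with a methylthio group on it. C1 is the substituted end: it has one hydrogen and the sulfur of that group, and that sulfur bears a methyl. C9 is the bare methylene end, with two hydrogens and no other substituent.

Now the pairing. C8-C9 forms between the aryl-bearing carbon and the methylene end. S2-C1 forms at the carbon that already holds the methylthio sulfur, so C1 ends up with two sulfurs on it, S2 and the one of the methylthio group. No bond comes apart in this step. C8-N6 drops to a double bond and C9-C1 drops to a single bond, and the two formal charges are gone from the drawn product.

The product is `CS[C@@H:1]1[CH2:9][C:8](c2cc(F)cc(F)c2)=[N:6][S:2]1`. S2, N6, C8, C9 and C1 make a five-membered ring, and its one double bond lies between C8 and N6. N6 gains no new partner: it stays bonded to S2 and sits between S2 and C8 in the ring. C9 is now a ring methylene between C8 and C1. The aryl group is still on C8. C1 has four different neighbours, namely a hydrogen, the methylthio sulfur, S2 and C9, and it is drawn as a stereocentre of one configuration.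

Energies are electronic, at B3LYP-D3(BJ)/def2-SVP in the gas phase, counted from the complex of the two partners; how far a bond has come means the share made of its change in Wiberg bond order between the path's two ends. 11.0 kcal/mol up to the saddle point, -36.2 kcal/mol from end to end of the path. At the saddle point C8-C9 measures 2.22 Å (bond order 0.29) and S2-C1 measures 3.03 Å (bond order 0.17). 24%: so far, on the mean, the two forming bonds have come at the saddle point; over 410 steps of the class, computed alike, the median is 27%, and the middle eight tenths run from 22% to 32%: this step lies inside that span. Cut in two at their median reaction energy, -33.6 kcal/mol, these steps part so: the more downhill half has its saddle points at a median of 26%, the other half at 29%: in this class the bonds have come less far at the saddle points of the more downhill steps; this step is of the more downhill half. Beside two other classes computed alike, from the most downhill on, each with its median reaction energy and the median of how far the bonds have come at its saddle points: this step's class, 410 steps: -33.6 kcal/mol, 27%; a [3,3]-sigmatropic rearrangement of an allylic imidate to an amide (the Overman type), 90 steps: -19.1 kcal/mol, 45%; a 1,3-dipolar cycloaddition of nitrous oxide to an alkene, 71 steps: +0.9 kcal/mol, 42%. A next step of this step's class has 5 points to allow for around the class's median: eight of ten or more of its steps keep within that; less far the more downhill that next step is. For steps of this kind the more reliable ωB97M-V/def2-TZVP puts the reaction energy about 10 kcal/mol lower than B3LYP-D3(BJ)/def2-SVP does, which would make it about -46 kcal/mol for this step. At ωB97M-V/def2-TZVP the median reaction energy for this step's class would be about -44 kcal/mol in place of -33.6 kcal/mol. At ωB97M-V/def2-TZVP the median reaction energy for the 1,3-dipolar cycloaddition of nitrous oxide to an alkene would be about -5 kcal/mol in place of +0.9 kcal/mol, so over half of the steps counted for it are downhill, not uphill.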